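I start from what the forecaster could see. It had the two drawn molecules, the list of bonds that change, and the method. It had no number from any calculation. I put myself in the same seat and read the drawing.

Partner A is `N#C[c:3]1[cH:4][cH:5]o[cH:6]1`, which bears C3, C4, C5 and C6, and partner B is `C=C[CH:9]=[O:2]`, which bears O2 and C9. The whole step is `N#C[c:3]1[cH:4][cH:5]o[cH:6]1.C=C[CH:9]=[O:2]>>C=C[C@@H:9]1[C@@H:5]2O[C@@H:6]([C:3](C#N)=[CH:4]2)[O:2]1`. Partner A is a five-membered ring with one oxygen in it. The cyano group stands on C3. C6 lies between C3 and the ring oxygen. C5 lies between C4 and the ring oxygen. Partner B carries a vinyl group on C9, and that group stays as it is drawn. The carbonyl group is what reacts.

Now the bonds. C5-C9 forms. C6-O2 forms. Inside the ring, C4-C3 rises to a double bond, and C4-C5 and C3-C6 drop to single bonds. C9-O2 drops to a single bond. The reacting atoms make a ring of six, and the approach is exo. In the product C6 carries two oxygens, the old ring oxygen and O2.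

How did the forecaster get from there to its guesses? The forecaster thought both partners poorly suited to each other. It reasoned that the ring would be reluctant to give up its stabilisation. It reasoned that the cyano group should pull density out of the ring, so that the ring would give less to the carbonyl carbon. The forecaster judged a carbonyl group to be a sluggish reaction partner next to an alkene. With no acid to help, it expected the full price to be paid, and it guessed the barrier accordingly.

On the lengths, the forecaster reasoned that C9 would be the electrophilic end. It thought C5 the more nucleophilic terminus of the ring. The carbon-carbon bond should therefore be the more developed contact at the saddle point. The carbon-oxygen bond was expected to trail and to stay longer. Weighing one tight contact against one open contact, the forecaster concluded that the transition state would be central.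

Now I take the questions one at a time, geometry before energy.

Which distance does the carbon-carbon contact have? The optimised saddle point has C5-C9 measuring 2.02 Å at the transition state. For that contact, the forecast of 2.05 Å for C5-C9 is 0.03 Å longer than the calculated value and counts as a hit. At the end of the path I find C5-C9 measuring 1.58 Å at the product end of the path.

Next, the carbon-oxygen contact. Here the structure shows C6-O2 measuring 1.80 Å at the transition state. The forecast of 2.30 Å for C6-O2 is 0.50 Å longer than the calculated value. The guess that the carbon-oxygen contact would stay the longer of the two does not hold. For reference, the finished bond is C6-O2 measuring 1.43 Å at the product end of the path.

Lengths of two different kinds of bond are hard to set side by side, and I turn to bond orders. A word on conventions: the bond orders are of Wiberg's kind, in the IAO basis and the charges are IAO charges. In these terms, the bond order of C5-C9 at the transition state, 0.50, and that of C6-O2, 0.50, are about the same. Counted as progress, the two forming bonds have made 54% of their change in bond order on average at the transition state. The motion at the saddle point comes with a single imaginary frequency of 600i cm-1, and of the stretching of the two forming bonds in the imaginary mode, C5-C9 makes up 55%. Where does that place the saddle point on the way from reactants to product? The blind forecast that the transition state would be central holds: the transition state is central.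

I also want to know which way the electrons go. That question needs energies, and I fix the convention once: what follows is electronic energy at B3LYP-D3(BJ)/def2-SVP in the gas phase wherever nothing else is named, with each barrier counted from the separated molecules. The orbitals come before anything else: the gap from the HOMO of partner B to the LUMO of partner A, 6.0 eV, is larger than the gap from the HOMO of partner A to the LUMO of partner B, 5.2 eV. Then the transfer itself: partner A has given up 0.20 e of charge at the transition state. On one atom I can follow it, with C6 with a charge of 0.07 e at the reactant end of the path and C6 with a charge of 0.21 e at the transition state.

Only the energies of the step are left. For the step as a whole I get a reaction energy of 9.3 kcal/mol in electronic energy between the separate, relaxed molecules of the two sides at B3LYP-D3(BJ)/def2-SVP in the gas phase. How high is the climb? The saddle point stands for a barrier in electronic energy above the separated molecules at B3LYP-D3(BJ)/def2-SVP in the gas phase that comes to 27.0 kcal/mol. As to that height, the blind forecast of 26.0 kcal/mol for the barrier in electronic energy above the separated molecules at B3LYP-D3(BJ)/def2-SVP in the gas phase lies 1.0 kcal/mol under the calculated value and counts as a hit.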